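The bonds to be made and broken can be read from the labelled reaction `CC(=O)/[CH:6]=[CH:4]/COC/[CH:7]=[CH:5]/[CH:8]=[CH2:2]>>CC(=O)[C@@H:6]1[CH2:2][CH:8]=[CH:5][C@H:7]2COC[C@H:4]21`. C2-C6 forms and C7-C4 forms, and these two carbon-carbon bonds are the only new connections between atoms. No connection between atoms breaks outright: what is given up is double-bond order. C2-C8 drops to a single bond, C5-C7 drops to a single bond and C6-C4 drops to a single bond, while the single bond C8-C5 rises to a double bond. The reactant is one open chain. Its diene runs through C2, C8, C5 and C7, with C2 as the methylene end. From C7 a tether of three atoms, a methylene group, the ether oxygen and a second methylene group, leads to C4. C4 and C6 form the alkene, and C6 carries the acetyl group. Diene and dienophile therefore belong to one molecule, and the step is an intramolecular Diels-Alder reaction. The methylene end C2 bonds to C6, the carbon with the acetyl group, and C7 bonds to C4, the carbon with the tether. In the drawn product a six-membered carbocycle holds C6, C2, C8, C5, C7 and C4, and its one double bond is C8-C5. A second, five-membered ring contains C7, C4 and the three tether atoms, and it shares the C7-C4 bond with the carbocycle. C2 ends up as a ring methylene carbon, and C6, C7 and C4 are the three stereocentres of the drawn product. The bonds within the tether and the acetyl group stay as drawn. The saddle point of this step has the cis shape, with the carbonyl of the acetyl group s-cis to the reacting C6-C4 double bond.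

No structure was relaxed in a solvent: each number there rests on single points at the gas-phase geometries and is set against the gas phase; energies are electronic, at B3LYP-D3(BJ)/def2-SVP, the barrier counted from the minimum at the reactant end of the path; 0.5 kcal/mol or less counts as about the same. The calculation gives the step a barrier of 16.0 kcal/mol in the gas phase. The conductor-like model lowers the barrier by 0.5 kcal/mol in acetonitrile and lowers it by 0.3 kcal/mol in toluene: both count as about the same as in the gas phase. SMD lowers the barrier by 0.1 kcal/mol in acetonitrile and leaves it unchanged to the tenth of a kcal/mol in toluene: both count as about the same as in the gas phase. Which of the two continuum models is used, the conductor-like one or SMD, moves the barrier by no more than 0.5 kcal/mol for either solvent. By charge is meant the IAO charge. The labelled atoms are the diene carbons C2, C8, C5 and C7 and the alkene carbons C4 and C6, and at them C2-C6 and C7-C4 form, C8-C5 rises to a double bond, and C2-C8, C5-C7 and C6-C4 each drop to a single bond. Signs aside, the labelled atoms bear about as much charge at the transition state as at the reactant end of the path. Take 100 steps computed alike whose labelled atoms bear about as much charge, signs aside, at the transition state: acetonitrile in the conductor-like model lowers the barrier in 51 of them, leaves it about the same in 33 and raises it in 16; this step is among the 33 with about the same barrier; in SMD acetonitrile leaves this step's barrier about the same.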